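Student: Where on its path does the saddle point of `C[N+:3](=[NH:6])[NH-:9].[CH2:4]=[CH2:5]>>C[N:3]1[NH:6][CH2:4][CH2:5][NH:9]1` lie, and what happens to its bonds on the way there?

Tutor: Two bonds have to be made, N6-C4 and N9-C5. None has to be broken outright, yet two of the drawn double bonds are given up: N6-N3 drops to a single bond, and C4-C5 drops to a single bond. The reactants are `C[N+](=N)[NH-]` and `C=C`, and the product is `CN1NCCN1`. The step drawn here, read from left to right, is a 1,3-dipolar cycloaddition of an azimine to an alkene.

Let us go through the azimine atom by atom. Its three nitrogens form a chain with N3 in the middle and N6 and N9 at the ends. N3 carries the formal positive charge, bears a methyl group and is joined to N6 by a double bond. N6 bears one hydrogen. N9 also bears one hydrogen, and it carries the formal negative charge. The methyl group is the one carbon substituent on the chain, and N3, which holds it, stands next to both reacting ends, N6 and N9. N3 itself takes up no new bond.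

Now the alkene. C4 and C5 are two methylene ends joined by a double bond. Each bears two hydrogens and no other group, so the two carbons are alike as drawn, and the labels alone tell them apart.

Next, read the product around its ring. N3 is joined to N6, N6 to C4, C4 to C5, C5 to N9, and N9 back to N3, so a saturated ring closes with five atoms, three of them nitrogen and two carbon. The formal charges of the azimine are gone from the drawing. The methyl group remains on N3, N6 and N9 each keep their hydrogen, and C4 and C5 each keep their two hydrogens.

Each end of the nitrogen chain thus meets one end of the alkene in the same step. At the saddle point the reacting atoms N3, N6, C4, C5 and N9 form a ring of five atoms.

At B3LYP-D3(BJ)/def2-SVP in the gas phase: electronic energies, counted from the complex of the two partners; a bond's progress is the share made of its change in Wiberg bond order between the path's two ends. The step has a barrier of 15.0 kcal/mol and a reaction energy of -23.1 kcal/mol. At the saddle point N6-C4 measures 2.07 Å (bond order 0.45) and N9-C5 measures 2.14 Å (bond order 0.43). At the saddle point the two forming bonds have come 43% of their way on the mean; its class, 45 steps computed alike, has a median of 39%, with eight of ten from 35% to 41%: this step lies over the upper end of that span. Halved at the median of their reaction energies, -26.9 kcal/mol, these steps show a median of 38% at the saddle points of the more downhill half and of 40% in the other half: in this class the bonds have come less far at the saddle points of the more downhill steps; this step is of the less downhill half. Its class beside two others computed alike, in the order of their median reaction energies; each gives that median and the median of how far the bonds have come at the saddle points: 410 steps of the kind a 1,3-dipolar cycloaddition of a nitrile sulfide to an alkene: -33.6 kcal/mol, 27%; this step's own class, 45 steps: -26.9 kcal/mol, 39%; 284 steps of the kind a four-electron ring opening of a 1-azetine: -6.2 kcal/mol, 46%. At the more reliable ωB97M-V/def2-TZVP the median reaction energy for the 1,3-dipolar cycloaddition of a nitrile sulfide to an alkene would be about -44 kcal/mol in place of -33.6 kcal/mol.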